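Read as drawn, the peroxy acid `COc1ccc([C:9](=[O:1])[O:6][OH:2])cc1` holds its reacting atoms in one chain on the carbonyl carbon C9: C9 bears the carbonyl oxygen O1 and the peroxide oxygen O6, O6 is bonded to O2, and O2 carries H2. Ethylene, `[CH2:8]=[CH2:10]`, offers its two methylene carbons, C8 and C10. The reaction as a whole is `[CH2:8]=[CH2:10].COc1ccc([C:9](=[O:1])[O:6][OH:2])cc1>>[CH2:8]1[CH2:10][O:2]1.COc1ccc([C:9]([OH:1])=[O:6])cc1`. C8-O2 and C10-O2 form, O2-O6 and O2-H2 break, and H2-O1 forms.

The two members differ in one group. The aryl group on C9 is 4-methoxyphenyl in one member and 4-chlorophenyl in the other, with the methoxy group or the chlorine para to C9. C9 is bonded to O1 and O6, the two atoms where H2 arrives and O2 departs; the substituent itself lies across the ring from C9.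

The forecaster reasoned that the peroxy acid would act as the electrophile toward the alkene. The forecaster argued that pulling electron density away from the peroxide oxygens should speed the transfer. The chloro group was expected to draw density away through C9 and O6, while the methoxy group was expected to push density toward the peroxide oxygens. A substituent one ring and one carbonyl away should pass on its effect in attenuated form, and the forecaster concluded that the 4-chlorophenyl member would have the lower barrier.

The level is ωB97M-V/def2-TZVP//B3LYP-D3(BJ)/def2-SVP in the gas phase, the energies are given in electronic energy and a barrier is counted from the separated molecules, unless something else is named. The blind forecast that the 4-chlorophenyl member would have the lower barrier holds: the barrier in electronic energy above the separated molecules at ωB97M-V/def2-TZVP//B3LYP-D3(BJ)/def2-SVP in the gas phase for the 4-chlorophenyl member, 24.6 kcal/mol, is lower than that for the 4-methoxyphenyl member, 25.9 kcal/mol. On the size of the gap, the blind forecast of 1.5 kcal/mol for the gap by which the 4-chlorophenyl member would lie below the other, both barriers taken in electronic energy above the separated molecules at ωB97M-V/def2-TZVP//B3LYP-D3(BJ)/def2-SVP in the gas phase, came out 0.2 kcal/mol too large, which counts as a hit. Between the two members, the barrier in electronic energy above the separated molecules at ωB97M-V/def2-TZVP//B3LYP-D3(BJ)/def2-SVP in the gas phase of the 4-methoxyphenyl member lies 1.3 kcal/mol above that of the 4-chlorophenyl member.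

The transition states come next. Bond orders are Wiberg bond orders in the IAO basis, at B3LYP-D3(BJ)/def2-SVP. The transition state is early in both members. O6 stands directly on C9, and the inquiry opens at O2-O6. O2-O6 is further along than H2-O1 at the transition state of the 4-methoxyphenyl member, and at the transition state of the 4-methoxyphenyl member, O2-H2 is less advanced than O2-O6. O2-O6 is further along than H2-O1 at the transition state of the 4-chlorophenyl member, and at the transition state of the 4-chlorophenyl member, O2-H2 is less advanced than O2-O6.

The inquiry then moves to the two bonds at the alkene carbons. C10-O2 and C8-O2 are about equally far along at the transition state of the 4-methoxyphenyl member, and C8-O2 and C10-O2 are about equally far along at the transition state of the 4-chlorophenyl member. Set against the two bonds that carry H2 across, the picture for one carbon is this pair of statements for the first member: at the transition state of the 4-methoxyphenyl member, C8-O2 is further along than H2-O1, and at the transition state of the 4-methoxyphenyl member, O2-H2 is less advanced than C8-O2. For the second member, at the transition state of the 4-chlorophenyl member, H2-O1 is less advanced than C8-O2, and C8-O2 is further along than O2-H2 at the transition state of the 4-chlorophenyl member.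

Placed side by side, the two members are about the same in the mean share of their change in bond order that the several forming and breaking bonds have made, the share of its change in bond order that C8-O2 has made, the share of its change in bond order that C10-O2 has made, the share of its change in bond order that H2-O1 has made, the share of its change in bond order that O2-H2 has made, the share of its change in bond order that O2-O6 has made and the synchronicity, all at the transition state. At the end of the step, the reaction energy in electronic energy between the separate, relaxed molecules of the two sides at ωB97M-V/def2-TZVP//B3LYP-D3(BJ)/def2-SVP in the gas phase for the 4-chlorophenyl member, -48.8 kcal/mol, and that for the 4-methoxyphenyl member, -48.2 kcal/mol, are about the same. Beside all this stands a second pair of barriers: the barrier in electronic energy above the separated molecules at B3LYP-D3(BJ)/def2-SVP in the gas phase for the 4-methoxyphenyl member, 16.0 kcal/mol, is higher than that for the 4-chlorophenyl member, 14.7 kcal/mol.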